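`FC(F)(F)c1cccc([N:7]=[N+:1]=[N-:5])c1.C[C:2]#[C:9]Br>>C[c:2]1[n:5][n:1][n:7](-c2cccc(C(F)(F)F)c2)[c:9]1Br`

`CC(C)(C)[N:7]=[N+:1]=[N-:5].C[C:2]#[C:9]Br>>CC(C)(C)[n:7]1[n:1][n:5][c:2](C)[c:9]1Br`

Taken from left to right as drawn, the one reaction is a 1,3-dipolar cycloaddition of an azide to an alkyne and so is the other.

The single change between the two reactions is the group on N7: the 3-(trifluoromethyl)phenyl member carries an aryl ring there, the tert-butyl member a tert-butyl group. On the left-hand side of each reaction stand two molecules. One is an azide, its nitrogen chain running N7, N1, N5, with a plus charge drawn on N1 and a minus charge on N5. The other is an alkyne with a methyl group on C2 and a bromine on C9. On the right-hand side stands one molecule, with a ring of five atoms in the sequence N7, N1, N5, C2, C9. Two bonds are new in both members: N7-C9 forms and N5-C2 forms, and these two close the ring. The C9-C2 triple bond and the N7-N1 double bond of the left-hand side are gone, and the drawn charges with them; each of these atom pairs is a pair of ring neighbours on the right-hand side. The changed group sits directly on N7, one of the atoms with a new bond, on both sides of the arrow. In the tert-butyl member, N7 is bonded to a carbon that bears three methyl groups. In the 3-(trifluoromethyl)phenyl member, N7 is bonded to a carbon of a benzene ring, and the trifluoromethyl group stands on that ring in the meta position, with one ring carbon between it and the carbon on N7.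

Right-hand side less left-hand side, taken between the separate, relaxed molecules of the two sides: that is either member's reaction energy; the structures of reactants and products were optimised once, at B3LYP-D3(BJ)/def2-SVP, and both levels use them; a difference of 1.0 kcal/mol or less is too close to call; above that, the lower reaction energy is the more negative or less positive one; what is compared throughout is the electronic reaction energy in the gas phase.

The 3-(trifluoromethyl)phenyl member has a reaction energy of -70.6 kcal/mol at B3LYP-D3(BJ)/def2-SVP, the tert-butyl member one of -73.3 kcal/mol: the tert-butyl member is lower in reaction energy by 2.7 kcal/mol.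

At ωB97M-V/def2-TZVP, -72.0 kcal/mol is computed as the reaction energy of the 3-(trifluoromethyl)phenyl member, -73.9 kcal/mol as that of the tert-butyl member; the difference comes to 1.9 kcal/mol, and the lower value belongs to the tert-butyl member.

On paper, the tert-butyl member's reaction forwards and the 3-(trifluoromethyl)phenyl member's backwards add up to an exchange, whose energy is the tert-butyl member's reaction energy less the 3-(trifluoromethyl)phenyl member's.

The shifts from B3LYP-D3(BJ)/def2-SVP to ωB97M-V/def2-TZVP are -1.4 kcal/mol (the 3-(trifluoromethyl)phenyl member) and -0.6 kcal/mol (the tert-butyl member); that takes the difference from -2.7 kcal/mol to -1.9 kcal/mol: a change of 0.8 kcal/mol.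

Within the class (420 counted pairs from 327 reactions), 0.4 kcal/mol is the median size of a difference's change, 0.6 kcal/mol that of a reaction energy's shift; in eight pairs out of ten the change is 0.8 kcal/mol or less; ranking is possible at B3LYP-D3(BJ)/def2-SVP for 264 pairs: at ωB97M-V/def2-TZVP the ranking comes out the same in 237, opposite in none, too close to call in 27; this pair is part of that count.

On a further pair from this class, the difference at B3LYP-D3(BJ)/def2-SVP is kept as the estimate at ωB97M-V/def2-TZVP, with 0.8 kcal/mol either way covering eight cases out of ten; the ranking is kept in 237 of 264 ranked pairs; for a single reaction energy the median shift is 0.6 kcal/mol, above the difference's 0.4 kcal/mol yet under two times that; agreement between the two settings is counted; the accuracy of either level is a separate matter.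

In this pair the difference changes by 0.8 kcal/mol, within the rule's 0.8 kcal/mol; the tert-butyl member stays the lower member, at B3LYP-D3(BJ)/def2-SVP and at ωB97M-V/def2-TZVP.

How often such an estimate holds was counted on some computed cases of the class; for further cases it may hold less often.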